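Question: for the addition of `N[CH2:4]N` to `N[CH:3]=[O:5]` giving `N[CH:3]([OH:5])[CH:4](N)N`, how high is the barrier, how long are the two forming bonds at the saddle point, and where between the two sides does the saddle point stand?

The forecaster pictured, on seeing the structures, a ring of four reacting atoms in which the hydrogen would bridge the carbon it leaves and the oxygen it reaches. It reasoned that a ring this small should allow only poor orbital overlap, and that the carbon-oxygen double bond would have to be largely unmade in the same event. To the forecaster both points should make the step costly. The forecaster mistakenly argued that the two amino groups on the aminal carbon would push electron density onto it, so that this carbon should act as a fair nucleophile toward the carbonyl carbon; in fact they withdraw density inductively from this saturated carbon. The forecaster thought that the amino group on the carbonyl carbon would conjugate with the carbonyl and should make it a weaker electrophile. It reasoned that the product would gain no new conjugation, so that no strong pull from the product side was expected. The forecaster concluded that the barrier should lie above that of an ordinary nucleophilic addition, but that it should lie under that of a four-centre shift between unactivated partners. For the geometry, the forecaster expected the carbon-carbon bond to be only partly made, and it expected the hydrogen to sit closer to the oxygen than a mere contact. The forecaster judged that bond making and bond breaking would be balanced and that the reaction would not be strongly exothermic, so the transition state was expected to be central.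

What the drawn structures fix is this. C4-C3 forms, H4-O5 forms, C4-H4 breaks, and C3-O5 drops to a single bond. The reacting atoms C4, H4, O5 and C3 make up a ring of four atoms at the transition state, and the product side is one molecule.

The saddle point and the energies are the RGD1 data set's: electronic energies at B3LYP-D3/TZVP in the gas phase, each side as the set optimised it, each molecule on its own. The set assigned the saddle point to this reaction with a trained classifier and reports no path followed from it at a DFT level. Bond orders (Wiberg, IAO basis) and IAO charges are ours, at B3LYP-D3(BJ)/def2-SVP on the set's geometries.

The geometry comes before the energies. In the optimised saddle point the carbon-carbon contact is found as C4-C3 at 2.19 Å at the transition state. On this distance: the forecast of 2.10 Å for C4-C3 is 0.09 Å shorter than the calculated value and counts as a hit. The hydrogen at its new partner shows H4-O5 at 1.23 Å. The forecast of 1.35 Å for H4-O5 is 0.12 Å longer than the calculated value and counts as a hit. The bond being given up appears as C4-H4 at 1.50 Å, and the carbonyl bond has a C3-O5 bond order of 1.14.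

Next, how far has each bond come in bond order? For the two bonds being made, C4-C3 stands at 35% of its change in bond order, and H4-O5 stands at 44% of its change in bond order. For the bond being broken, C4-H4 stands at 71% of its change in bond order. Set side by side, C4-H4 is further along than C4-C3 at the transition state. Bond breaking thus runs ahead of bond making, where the forecaster had expected the two to be balanced. Over all three, on average the three forming and breaking bonds stand at 50% of their change in bond order at the transition state. As to the position of the saddle point: the blind forecast that the transition state would be central holds: the transition state is central.

The energies answer the remaining part of the question. Between the two sides the calculation finds a -0.1 kcal/mol reaction energy. The way back has a reverse barrier of 78.7 kcal/mol above the product. The forward climb comes out as a 78.6 kcal/mol barrier above the separate reactants. Regarding that height, the blind forecast of 50.0 kcal/mol for the barrier lies 28.6 kcal/mol under the calculated value.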